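The bonds that have to be made and broken are read off the labelled step `C[N+:3]([B-:8](F)(F)[CH2:7][C:1](c1c(F)c(F)c(F)c(F)c1F)=[CH2:4])=[CH2:5]>>C[N:3]([B:8](F)F)[CH2:5][CH2:4][C:1](c1c(F)c(F)c(F)c(F)c1F)=[CH2:7]`. As drawn, from left to right, this step is a transfer of the allyl group from boron to the imine carbon within the adduct of an allylborane with an imine, over a ring of six, giving an aminoborane. The reactant side holds one molecule, neutral overall, with two formal charges: B8 bears the formal minus charge and N3 the formal plus charge. N3 is the nitrogen of the iminium unit, joined by a double bond to the methylene carbon C5 and carrying a methyl group. B8 carries two fluorine atoms and is bonded to N3 and to C7. C7 is a methylene carbon that links B8 to C1. C1 bears the pentafluorophenyl group and is joined by a double bond to C4, the terminal methylene carbon of the allyl unit. The product side also holds one molecule, and this molecule has no formal charges. C4-C5 is the new bond, and it joins the two methylene ends into a two-carbon link between N3 and C1. C7-B8 breaks, which leaves B8 three-coordinate, as the boron of the aminoborane. N3-C5 drops to a single bond. C1-C7 rises to a double bond and C4-C1 drops to a single bond, which places the terminal alkene of the product at C7. The allyl unit, held to boron through C7 on the reactant side, is held to C5 through C4 on the product side. The class is one in which one molecule becomes another; each reaction energy is the difference between the reactant and the product, each at its lowest located minimum: what the product side has, less what the reactant side has; everything here is at B3LYP-D3(BJ)/def2-SVP in the gas phase, the geometries and harmonic frequencies too; free energies are for ideal gases at 298.15 K, each species at 1 atm; the entropy term of a correction is minus that temperature times the change of entropy, so a loss of entropy gives it a plus sign. This step's reaction energy is -23.8 kcal/mol in electronic energy and -21.5 kcal/mol in free energy: a correction of +2.3 kcal/mol. The number of molecules stays the same, so translation and nearly all rotation carry over: the entropy term alone comes to +0.6 kcal/mol; the remaining +1.7 kcal/mol of the correction comes from zero-point energy and thermal enthalpy. Over 17,607 computed steps of every class in which one molecule becomes another (up to 26 non-hydrogen atoms), the middle one of the corrections is +0.1 kcal/mol; four in five stay between -1.6 kcal/mol and +3.1 kcal/mol; where no class is known, the rule by the count of molecules adds nothing to the electronic reaction energy; keep a margin of 3.0 kcal/mol. In this one class 192 steps are counted: median correction +1.5 kcal/mol, four fifths of them between +0.5 kcal/mol and +2.6 kcal/mol; this step lies inside that range. On a further step of the class the estimate of the reaction energy in free energy is its electronic reaction energy plus 1.5 kcal/mol, with a margin of 1.1 kcal/mol (how far that range reaches from its median: at least four in five of the counted steps stay within that margin); such a margin covers the correction alone and says nothing of how accurate either reaction energy is; this class's margin exceeds half of its median correction (1.1 kcal/mol against 1.5 kcal/mol): four in five counted steps are corrected the same way, by anything from +0.5 kcal/mol to +2.6 kcal/mol, so the class's rule gives the sign rather than the amount. Here the rule by the count of molecules leaves -23.8 kcal/mol as it stands, and the calculation gives -21.5 kcal/mol: a gap of 2.3 kcal/mol, inside that rule's margin of 3.0 kcal/mol. With the class known, -23.8 kcal/mol plus 1.5 kcal/mol comes to -22.3 kcal/mol, which leaves 0.8 kcal/mol to the computed -21.5 kcal/mol, inside the class's margin of 1.1 kcal/mol; on this step the class's rule is the closer of the two.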